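Let us start at the board with the bonds to make, as they stand in `C/[N+:10]([CH2-:3])=[CH:4]/[C:1](C)=[O:2].C/[CH:5]=[CH:9]\CC#N>>C[N:10]1[CH2:3][C@H:5](C)[C@H:9](CC#N)[C@H:4]1[C:1](C)=[O:2]`: C4-C9 and C3-C5 are the two new bonds. No bond has to break outright, and across the alkene C9-C5 drops to a single bond, as does C4-N10 in the dipole. The new ring holds N10, C3, C5, C9 and C4.

Now we write a second dipole beside the first, `C=C/[CH:4]=[N+:10](/C)[CH2-:3]`, and it meets the very alkene `C/C=C\CC#N`. One group differs, and we circle it: C4 carries an acetyl group in one member and a vinyl group in the other. In the acetyl member, C1 stands on C4 and carries O2. The varied group therefore sits directly on an atom that gains a bond in this step.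

We put three questions on the board and leave them open for now. What does this swap do to the barrier? Which of the new bonds has come further at the saddle point? What charge sits on each reacting carbon?

The barrier comes up straight away. Energies are given in electronic energy at ωB97M-V/def2-TZVP//B3LYP-D3(BJ)/def2-SVP in the gas phase and a barrier is counted from the separated molecules, unless something else is named. In the calculation, going from the acetyl member to the vinyl member lowers the barrier in electronic energy above the separated molecules at ωB97M-V/def2-TZVP//B3LYP-D3(BJ)/def2-SVP in the gas phase by 4.0 kcal/mol, from 5.4 kcal/mol to 1.4 kcal/mol.

Let us walk over to the saddle points. The acetyl member's transition state is endo, with the carbonyl group turned s-cis to the reacting C4-N10 double bond beside it; the vinyl member's is endo. By bond order is meant the Wiberg bond order in the IAO basis, by charge the IAO charge, at B3LYP-D3(BJ)/def2-SVP. The transition state is early in both members.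

The varied group stands on C4. The next bond to ask about is C4-C9. What do its two ends carry? We write them down as computed: the charge on C4 at the transition state of the vinyl member, -0.12 e, is more positive than that at the transition state of the acetyl member, -0.18 e, and the charge on C9 at the transition state of the acetyl member, -0.16 e, is more positive than that at the transition state of the vinyl member, -0.19 e.

Then we turn to C3-C5, whose carbon C3 is the other end of the dipole. How do the two new bonds stand against each other? In the acetyl member, at the transition state of the acetyl member, C3-C5 is further along than C4-C9.

How evenly do the bonds change? The synchronicity at the transition state of the vinyl member, 0.81, is larger than that at the transition state of the acetyl member, 0.73. Beside that, the two members are about the same in the mean share of their change in bond order that the two forming bonds have made and the charge on C5, all at the transition state.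

Where does the step end? At the close of the path, the reaction energy in electronic energy between the separate, relaxed molecules of the two sides at ωB97M-V/def2-TZVP//B3LYP-D3(BJ)/def2-SVP in the gas phase for the acetyl member, -58.6 kcal/mol, is higher than that for the vinyl member, -70.0 kcal/mol. A second pair of barriers goes on the board: the barrier in electronic energy above the separated molecules at B3LYP-D3(BJ)/def2-SVP in the gas phase for the vinyl member, -2.3 kcal/mol, is lower than that for the acetyl member, 0.3 kcal/mol.

That leaves C3 itself, the methylene end of the dipole, and we read its charge for both members: the charge on C3 at the transition state of the vinyl member, -0.24 e, is more negative than that at the transition state of the acetyl member, -0.19 e. Does the charge on C3 go along with the barrier here?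

In this pair the lower barrier in electronic energy above the separated molecules at ωB97M-V/def2-TZVP//B3LYP-D3(BJ)/def2-SVP in the gas phase goes with the more negative charge on C3 at the transition state.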